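The bonds to be made and broken can be read off the labels in `C[C:7]1=[CH:5][CH:4]=[CH:6]C1.N#C[C:8]#[CH:3]>>C[C@:7]12C[C@H:6]([CH:4]=[CH:5]1)[C:8](C#N)=[CH:3]2`. The step drawn here, read from left to right, is a Diels-Alder reaction with an alkyne as the dienophile. Two bonds have to be made, C7-C3 and C6-C8, and no atom loses a neighbour; everything else is a change of order between carbons that stay joined.

The diene is `C[C:7]1=[CH:5][CH:4]=[CH:6]C1`, a five-membered carbon ring. Its double bonds are C7-C5 and C4-C6, joined through the single bond C5-C4. The fifth ring atom is a methylene carbon that links C6 back to C7. C7 carries a methyl group and no hydrogen, while C5, C4 and C6 carry one hydrogen each. The two ends of the diene, C7 and C6, therefore differ as drawn.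

The dienophile is `[CH:3]#[C:8]C#N`. Its triple bond C3-C8 has a hydrogen on C3 and a cyano group on C8, and its two ends differ as well. The drawing pairs the methyl-bearing C7 with the hydrogen-bearing C3, and the hydrogen-bearing C6 with the cyano-bearing C8.

At the saddle point the reacting atoms form a ring of six: C7, C5, C4, C6, C8 and C3. C7-C5 drops to a single bond, and so does C4-C6. C5-C4 rises to a double bond. C3-C8, triple in the alkyne, is double in the product.

What is new in the product `C[C@@:7]12[CH:5]=[CH:4][C@@H:6](C1)[C:8](C#N)=[CH:3]2` is its two-ring skeleton: C7 and C6 are now linked three ways, through the methylene carbon, through C5-C4 and through C3-C8. C7 now bears the methyl group and three ring carbons, and the cyano group stays on C8.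

On geometries from B3LYP-D3(BJ)/def2-SVP throughout: electronic energies in the gas phase, with barriers from the separated molecules. The barrier of this step: 10.2 kcal/mol at B3LYP-D3(BJ)/def2-SVP; 12.8 kcal/mol at B3LYP-D3(BJ)/def2-TZVP; the move, +2.6 kcal/mol. In its class, 78 steps computed alike, the same change comes to +2.5 kcal/mol in the median and to between +1.6 kcal/mol and +3.1 kcal/mol in eight of ten: this step lies inside that span. The barrier at B3LYP-D3(BJ)/def2-SVP with the class's median added came within 0.9 kcal/mol of the barrier at B3LYP-D3(BJ)/def2-TZVP in eight of ten or more of these steps: allow for as much on a next step of the class. For this step the sum is 12.7 kcal/mol and the barrier at B3LYP-D3(BJ)/def2-TZVP 12.8 kcal/mol: 0.1 kcal/mol apart, within the allowance; taken as it is, the barrier at B3LYP-D3(BJ)/def2-SVP misses that at B3LYP-D3(BJ)/def2-TZVP by 2.6 kcal/mol; this step is one of the 78 steps counted.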